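Here is today's step: `C1COC([C@H:4]2[CH:1]=[CH:5][O:7]2)O1>>C1COC(/[CH:4]=[CH:1]/[CH:5]=[O:7])O1`. Let us start with what sits where. The reactant holds a four-membered ring of one oxygen and three carbons, with one double bond inside it. What hangs on that ring? A single substituent, a dioxolane ring: five-membered, with two oxygens, and joined through the carbon that lies between those two oxygens. It stands on C4, the ring carbon bonded to O7. C4 also carries one hydrogen and is a stereocentre as drawn. Its neighbours in the ring are O7 and C1. C1 and C5 each carry one hydrogen and share the double bond, and C5 is bonded to O7. The two dioxolane oxygens stand next to the reacting atoms, one carbon away from C4 and outside the small ring.

Now the product. You see an open chain. The dioxolane ring is still in place, C4 is doubly bonded to C1, C1 is singly bonded to C5, and C5 is an aldehyde carbon doubly bonded to O7. The double bond between C4 and C1 is drawn trans, and C4 is no longer a stereocentre. The atoms on both sides are the same and neither side carries a formal charge, so this is the isomerisation of one molecule.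

What has to change? Walk round the ring. O7 holds two carbons in the reactant and one in the product, so O7-C4 breaks. No new bond joins atoms that were apart. O7-C5 rises to a double bond. C1-C4 rises to a double bond. C5-C1 drops to a single bond. Count the double bonds among these four atoms: one on the left, two on the right. The dioxolane ring comes through untouched. What does it cost to reach the saddle point between these two structures?

Each number in a solvent rests on single points at the gas-phase geometries, in electronic energy at B3LYP-D3(BJ)/def2-SVP, and is set against the gas phase; the barrier is counted from the minimum at the reactant end of the path; up to 0.5 kcal/mol counts as about the same. The calculation finds a barrier of 24.9 kcal/mol in the gas phase. With the conductor-like model, acetonitrile lowers the barrier by 0.7 kcal/mol; toluene lowers it by 0.4 kcal/mol: the second counts as about the same as in the gas phase. With SMD, acetonitrile lowers the barrier by 0.5 kcal/mol; toluene lowers it by 0.2 kcal/mol: both count as about the same as in the gas phase. For each solvent the two continuum models, the conductor-like one and SMD, give barriers within 0.5 kcal/mol of each other. By charge is meant the IAO charge. The labelled atoms are O7, C5, C1 and C4, the ring atoms of the reactant as drawn: O7-C4 breaks, O7-C5 and C1-C4 rise to double bonds, and C5-C1 drops to a single bond. At the transition state the labelled atoms bear 0.15 e more charge, signs aside, than at the reactant end of the path. In every 100 of the 2,962 steps computed alike whose labelled atoms bear over 0.10 e more charge, signs aside, at the transition state, acetonitrile in the conductor-like model lowers the barrier in 71, raises it in 9 and leaves it about the same in 20: this step belongs to the 71 with the lower barrier; in SMD acetonitrile leaves this step's barrier about the same.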